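Start with the groups on the drawing of `O=[C:8]=[CH:1]Cl.CO[CH:4]=[C:6]=O>>CO[C@@H:4]1[C:8](=O)[C@@H:1](Cl)[C:6]1=O`: a chlorine and a hydrogen sit on C1, a methoxy group and a hydrogen sit on C4, and C6 and C8 each carry a doubly bonded oxygen and a double bond to the neighbouring carbon. As drawn, from left to right, this step is a [2+2] cycloaddition of two ketenes to a cyclobutane-1,3-dione.

The left-hand molecule is chloroketene, `O=[C:8]=[CH:1]Cl`. Its chain runs from the oxygen through C8 to C1, with a double bond on each side of C8. The right-hand molecule is methoxyketene, `CO[CH:4]=[C:6]=O`. Its chain runs from the oxygen through C6 to C4, with a double bond on each side of C6. The methoxy group is attached to C4 through its oxygen, and its methyl carbon stays outside the change.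

Each molecule brings one carbon-carbon double bond to the reaction. C1-C8 drops to a single bond, and C4-C6 drops to a single bond. Two bonds form between the molecules. C1-C6 is a new bond that joins the chlorine-bearing carbon of chloroketene to the carbonyl carbon of methoxyketene. C8-C4 is a new bond that joins the carbonyl carbon of chloroketene to the methoxy-bearing carbon of methoxyketene. The carbon-oxygen double bonds at C6 and C8 stay as drawn.

What is new in the product, `CO[C@H:4]1[C:6](=O)[C@H:1](Cl)[C:8]1=O`, is a four-membered carbon ring. C6 and C8 are its two ketone carbons and stand across the ring from each other, C1 now bears chlorine, hydrogen and two ring bonds, and C4 bears the methoxy group, hydrogen and two ring bonds.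

B3LYP-D3(BJ)/def2-SVP, gas phase, for energies, geometries and harmonic frequencies alike; in this class two molecules meet at the saddle point, and both barriers count from the separated molecules. Vibrations keep half a quantum each even at absolute zero: the zero-point energy; its change on the way to the saddle point goes into the barrier. A correction of +1.2 kcal/mol leads from 5.4 kcal/mol in electronic energy to 6.6 kcal/mol with zero-point energy. In the 99 reactions counted for this class the median correction is +1.2 kcal/mol, four in five from +0.7 kcal/mol to +1.7 kcal/mol. A margin of 0.5 kcal/mol around the electronic barrier plus 1.2 kcal/mol took in at least four in five of these reactions: keep it for a further reaction. For this reaction the sum is 6.6 kcal/mol, the computed barrier 6.6 kcal/mol: a gap of 0.0 kcal/mol, inside the margin.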